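`C=C/[CH:9]=[CH:5]\[CH:1]=[CH:8]/[CH2:2]c1ccc(F)cc1>>C=C[CH2:9]/[CH:5]=[CH:1]\[CH:8]=[CH:2]\c1ccc(F)cc1`

`C=C/[CH:9]=[CH:5]\[CH:1]=[CH:8]/[CH2:2]OC(C)(C)C>>C=C[CH2:9]/[CH:5]=[CH:1]\[CH:8]=[CH:2]\OC(C)(C)C`

Taken from left to right as drawn, the one reaction is a [1,5]-sigmatropic hydrogen shift and so is the other.

The 4-fluorophenyl member and the tert-butoxy member share one open carbon chain, running through C9, C5, C1, C8 and C2, with a vinyl group on C9, and the same named atoms change their bonds in both. On the left-hand side of each reaction stands a triene in which C5-C9 and C8-C1 are drawn as double bonds and C2 is the saturated carbon, with H2 as one of its two hydrogens. On the right-hand side stands an isomeric triene whose saturated carbon is C9, now bearing the former H2. The right-hand side has the bond H2-C9, which the left-hand side lacks, and H2-C2 is gone. C2-C8 and C1-C5 each rise to a double bond; C8-C1 and C5-C9 each drop to a single bond. The one group that is changed stands on C2: the 4-fluorophenyl member has a 4-fluorophenyl ring there, joined through a ring carbon, and the tert-butoxy member has a tert-butoxy group, joined through its oxygen. On both sides this group sits directly on C2, an atom whose bonds change: beside H2 on the left-hand side, and at the end of the new double bond C2-C8 on the right-hand side.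

A difference of 1.0 kcal/mol or less is too close to call; above that, the lower reaction energy is the more negative or less positive one; neither the kind of energy nor the medium changes: each number is an electronic reaction energy in the gas phase; right-hand side less left-hand side, taken between the reactant and the product, each at its lowest located minimum: that is either member's reaction energy; structures are not part of the comparison: reactants and products are those optimised at B3LYP-D3(BJ)/def2-SVP for both levels.

The reaction energies at B3LYP-D3(BJ)/def2-SVP are 0.8 kcal/mol (the 4-fluorophenyl member) and -0.9 kcal/mol (the tert-butoxy member); the difference comes to 1.7 kcal/mol, and the lower value belongs to the tert-butoxy member.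

At ωB97M-V/def2-TZVP the 4-fluorophenyl member shows a reaction energy of 0.5 kcal/mol, the tert-butoxy member one of -2.4 kcal/mol; the two differ by 2.9 kcal/mol, with the tert-butoxy member the lower.

Run the tert-butoxy member's reaction forwards and the 4-fluorophenyl member's backwards, on paper: the energy of that exchange is the tert-butoxy member's reaction energy less the 4-fluorophenyl member's.

On going from B3LYP-D3(BJ)/def2-SVP to ωB97M-V/def2-TZVP the reaction energy of the 4-fluorophenyl member shifts by -0.3 kcal/mol, the one of the tert-butoxy member by -1.5 kcal/mol; the difference reads -1.7 kcal/mol at B3LYP-D3(BJ)/def2-SVP and -2.9 kcal/mol at ωB97M-V/def2-TZVP and so changes by 1.2 kcal/mol.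

Within the class (146 counted pairs from 105 reactions), the median sizes are 1.9 kcal/mol for the shift of a reaction energy and 0.7 kcal/mol for the change of a difference; in eight pairs out of ten the change stays at 1.6 kcal/mol or less; 81 pairs can be ranked at B3LYP-D3(BJ)/def2-SVP, and at ωB97M-V/def2-TZVP the ranking is unchanged in 57, reversed in none and lost, as too close, in 24; this pair was itself counted.

On a further pair from this class, the difference at B3LYP-D3(BJ)/def2-SVP is kept as the estimate at ωB97M-V/def2-TZVP, with 1.6 kcal/mol either way covering eight cases out of ten; the lower member stays the lower in 57 of 81 pairs that can be ranked; the 0.7 kcal/mol of a difference compares with 1.9 kcal/mol for a reaction energy on its own: at least double; agreement between the two settings is counted; the accuracy of either level is a separate matter.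

Carried over unchanged, this pair's difference would be off by 1.2 kcal/mol, within the 1.6 kcal/mol allowed; the ranking is the same both times: the tert-butoxy member lies lower at B3LYP-D3(BJ)/def2-SVP and at ωB97M-V/def2-TZVP.

How often such an estimate holds was counted on some computed cases of the class; for further cases it may hold less often.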